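The moving part of `N#Cc1c(O)c2c([nH]c1=O)[s:5][c:4](-[c:6]1[cH:3]ccc[c:8]1O)[c:1]2-[c:2]1ccccc1`, compound P, is the single bond C4-C6, which runs from a thiophene ring to a benzene ring. Of the four atoms beside the axis of compound P, C1 bears an aryl ring, S5 is bare, C8 bears a hydroxy group and C3 bears a hydrogen. The thiophene ring is fused to a pyridinone that carries a ring nitrogen with its hydrogen, a carbonyl group, a cyano group and a hydroxy group. The source of geometries and energies is the neural network potential OrbMol v2. In `Cn1c2cccc[c:15]2[c:13](-[c:12]2[c:9]([CH2:14]Oc3cccc4ccccc34)cc(=O)n3[c:11]2OC[C@H]3C(=O)O)[cH:16]1`, compound Q, the moving part is C12-C13, the bond from a pyridinone ring to an indole. Next to the axis of compound Q, C11 belongs to a fused ring, C9 bears a methylene carbon, C16 bears a hydrogen and C15 belongs to a fused ring. The indole nitrogen carries a methyl group, the methylene carbon carries an oxygen joined to a naphthalene, and the ring fused at C11 holds an oxygen, the pyridinone nitrogen and a stereocentre bearing a carboxylic acid. In `CC[c:20]1ccc[cH:24][c:18]1-[n:22]1[c:17]([CH3:23])cc(C(=O)Nc2ccc3ccccc3n2)[n:19]1`, compound R, the moving part is N22-C18, the bond from a pyrazole nitrogen to a benzene ring. Around N22-C18 of compound R, C17 bears a methyl group, N19 is bare, C20 bears a methylene carbon and C24 bears a hydrogen. The methylene carbon on C20 ends in a methyl group, which makes an ethyl group, and the pyrazole carbon beside N19 carries an amide whose nitrogen joins a quinoline. Each shows a turn about the bond between two aromatic rings, through the plane. How do the barriers rank across these molecules?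

The answer begins with the path of compound P, read atom by atom. At the top of the barrier C1 of compound P faces C3 and S5 faces C8. The twist of one ring against the other of compound P moves from about 55° through 0° at the top of the barrier to about 55°. C1-C2 of compound P turns as well on the way. On the edge where C1 of compound P faces C3, the closest contact at the top of the barrier is C2···H3 at 2.26 Å. The potential was trained to reproduce ωB97M-V/def2-TZVPD. Compound Q comes next, with the indole swinging past the pyridinone. At the top of the barrier C9 of compound Q faces C16 and C11 faces C15. The twist about C12-C13 of compound Q is about 70° in the starting form, 2° at the top of the barrier and about 55° in the final form. Where C9 of compound Q passes C16, H14···H16 closes to 1.85 Å at the top of the barrier. One saddle point was located for each molecule, and no further one was sought. Compound R follows, with the benzene ring swinging past the pyrazole. Going through the plane brings C17 of compound R past C24 and N19 past C20. The twist of one ring against the other of compound R is about 75° in the starting form, 2° at the top of the barrier and about 70° in the final form. On the edge where C17 of compound R faces C24, the closest contact at the top of the barrier is H23···H24 at 2.01 Å. The zero is the first minimum, the scale gas-phase electronic energy. The turn about C4-C6 requires a climb of 3.9 kcal/mol to the saddle point for compound P, and end minus start of compound P comes to 0.0 kcal/mol, and the two count as level. The turn about C12-C13 passes a saddle point 14.7 kcal/mol above the start for compound Q, and the end of compound Q lies at 0.0 kcal/mol against the start, which counts as level. The turn about N22-C18 meets a 9.6 kcal/mol barrier for compound R. One starting conformer of each molecule was followed. The end of compound R lies at 0.1 kcal/mol against the start, which counts as level. The barriers rise in the order compound P, compound R, compound Q. The cyano group of compound P, the naphthalene of compound Q and the quinoline of compound R all lie far from the bond that turns. The molecules differ in more than the groups next to the axis.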